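I start with the drawing, and I read it atom by atom. The ethoxy member is `N#Cc1cccc([C:5]#[N+:2][O-:1])c1.CCO[C:8]#[CH:3]>>CCO[c:8]1[c:5](-c2cccc(C#N)c2)[n:2][o:1][cH:3]1`. The other member swaps one partner for `C#CC(F)(F)F`. Everything else stays the same.

C5 is triple-bonded to N2, and N2 carries O1. C5 also carries the aryl ring. The cyano group sits on that ring, further off, in both members. O1 has the formal negative charge and N2 the formal positive one. On the partner, C8 and C3 are joined by a triple bond. C3 carries a hydrogen. C8 carries the group I am varying: ethoxy in one member, trifluoromethyl in the other. The change sits directly on a reacting atom.

What must happen? C5-C8 forms. O1-C3 forms. The atoms O1, N2, C5, C8 and C3 close a ring of five atoms. The drawn products are `CCO[c:8]1[cH:3][o:1][n:2][c:5]1-c1cccc(C#N)c1` and `N#Cc1cccc(-[c:5]2[n:2][o:1][cH:3][c:8]2C(F)(F)F)c1`. The varied group ends up on C8, beside the carbon that bears the aryl ring.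

What should each group do to this pairing? The forecaster reasoned that ethoxy would push density onto C3 and leave C8 electrophilic. It reasoned that C5 would be the electrophilic end of the dipole and O1 the nucleophilic end. The forecaster judged that the drawn pairing would then set like against like in the ethoxy member. It expected the trifluoromethyl group to do the reverse and to favour the drawn orientation. The forecaster concluded that the trifluoromethyl member would have the lower barrier. It also guessed a size for the gap.

The setting, unless another is named: electronic energy, ωB97M-V/def2-TZVP//B3LYP-D3(BJ)/def2-SVP, the gas phase, with a barrier measured from the separated molecules. On the direction of the effect: the blind forecast that the trifluoromethyl member would have the lower barrier holds: the barrier in electronic energy above the separated molecules at ωB97M-V/def2-TZVP//B3LYP-D3(BJ)/def2-SVP in the gas phase for the trifluoromethyl member, 11.6 kcal/mol, is lower than that for the ethoxy member, 15.0 kcal/mol. The blind forecast of 3.5 kcal/mol for the gap by which the trifluoromethyl member would lie below the other, both barriers taken in electronic energy above the separated molecules at ωB97M-V/def2-TZVP//B3LYP-D3(BJ)/def2-SVP in the gas phase, came out 0.1 kcal/mol too large, which counts as a hit. Member against member, the barrier in electronic energy above the separated molecules at ωB97M-V/def2-TZVP//B3LYP-D3(BJ)/def2-SVP in the gas phase of the ethoxy member lies 3.4 kcal/mol above that of the trifluoromethyl member.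

Now the two transition states. In each one the reacting atoms form a ring of five atoms. I take the bonds one at a time. The group stands on C8. The bond I ask about next is C5-C8. Then comes O1-C3, at the hydrogen end of the partner.

The bond orders are of Wiberg's kind, in the IAO basis, at B3LYP-D3(BJ)/def2-SVP. The two members are about the same in the mean share of their change in bond order that the two forming bonds have made, the share of its change in bond order that C5-C8 has made and the share of its change in bond order that O1-C3 has made, all at the transition state. I commit to that and look inside one member. C5-C8 and O1-C3 are about equally far along at the transition state of the trifluoromethyl member.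

How evenly do the two bonds change in each member? The synchronicity at the transition state of the ethoxy member, 0.91, is smaller than that at the transition state of the trifluoromethyl member, 1.00.

Where on the path do the saddle points sit? The transition state is early in both members.

Now the other end of the path, the finished ring. The reaction energy in electronic energy between the separate, relaxed molecules of the two sides at ωB97M-V/def2-TZVP//B3LYP-D3(BJ)/def2-SVP in the gas phase for the trifluoromethyl member, -89.5 kcal/mol, and that for the ethoxy member, -89.4 kcal/mol, are about the same.

One last look at the pair of barriers: the barrier in electronic energy above the separated molecules at B3LYP-D3(BJ)/def2-SVP in the gas phase for the trifluoromethyl member, 7.1 kcal/mol, is lower than that for the ethoxy member, 10.3 kcal/mol.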